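What does the step `Fc1c(F)c(F)c([C:6](=[CH2:3])[N-:2][N+:8]#[C:1]c2ccccc2)c(F)c1F>>Fc1c(F)c(F)c([C:6]2=[N:2][N:8]=[C:1](c3ccccc3)[CH2:3]2)c(F)c1F` do to its bonds, atom by atom, and where does it stand within its class?

C1 carries an unsubstituted phenyl ring, C6 carries a pentafluorophenyl ring, and C3 is a methylene end with two hydrogens, double-bonded to C6.

As drawn, from left to right, this step is a 1,5-electrocyclisation of an N-vinyl nitrile imine.

The reactant `[CH2:3]=[C:6]([N-:2][N+:8]#[C:1]c1ccccc1)c1c(F)c(F)c(F)c(F)c1F` is an open chain of five atoms, running C3, C6, N2, N8, C1, with one aryl ring on C6 and the other on C1. N2 bears a formal negative charge and N8 a formal positive charge. N2 and C6 are joined by a single bond, and N8 and C1 by a triple bond.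

The product `Fc1c(F)c(F)c([C:6]2=[N:2][N:8]=[C:1](c3ccccc3)[CH2:3]2)c(F)c1F` is built on a five-membered ring of three carbon atoms and two adjacent nitrogen atoms. The two ends of the chain meet: C1-C3 forms, and it is the new bond on the product side. The drawing shows no pair of bonded atoms coming apart. C1 has two neighbours in the reactant, the phenyl ring and N8, and three in the product, where C3 joins them. C3 has three neighbours on the left side and four on the right.

The remaining changes are changes of bond order between atoms that stay bonded. C6-C3 drops to a single bond. N2-C6 rises to a double bond. C1-N8 drops from a triple to a double bond. The formal charges on N2 and N8 are gone on the product side, which is neutral.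

By reaction energy is meant the difference between the reactant and the product, each at its lowest located minimum; electronic energies in the gas phase are used throughout; the geometries come from B3LYP-D3(BJ)/def2-SVP and stay the same at both levels. The reaction energy of this step is -44.4 kcal/mol at M06-2X/def2-TZVP, -50.0 kcal/mol at ωB97M-V/def2-TZVP, a shift of -5.6 kcal/mol. Among the 133 steps counted for this class, the shift has its median at -5.8 kcal/mol; -6.5 kcal/mol to -5.1 kcal/mol holds eight of ten; this step is among those counted and lies inside that span. For a further step in this class, the class's rule gives that step's reaction energy at ωB97M-V/def2-TZVP as the one at M06-2X/def2-TZVP less 5.8 kcal/mol; 0.7 kcal/mol is the margin, as far as that span reaches from the median; what the margin covers is the shift's spread among the counted steps, not the error of either level. On this step: -44.4 kcal/mol less 5.8 kcal/mol gives -50.2 kcal/mol, where ωB97M-V/def2-TZVP gives -50.0 kcal/mol, 0.2 kcal/mol away, inside the margin.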